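`COC(=O)[C:1](NC(C)=O)=[CH2:7].FC(F)(F)[C:8](=[O:10])[O:2][OH:5]`

What happens to the bonds when this peracid meets this alkene, and in what order?

Let us take it slowly and start with what is drawn. C1 carries an ester group and an acetamido group, and it is joined by a double bond to C7, a bare methylene end. In the peracid, O5 holds H5 and is bonded to O2. O2 sits on C8, and C8 also carries O10 and the trifluoromethyl group. Here is the reaction as drawn: `COC(=O)[C:1](NC(C)=O)=[CH2:7].FC(F)(F)[C:8](=[O:10])[O:2][OH:5]>>COC(=O)[C@:1]1(NC(C)=O)[CH2:7][O:5]1.FC(F)(F)[C:8]([OH:10])=[O:2]`.

As drawn, from left to right, this step is an epoxidation of an alkene by a peracid (the Prilezhaev reaction).

Reading the two sides against each other, C7-O5 and C1-O5 form, H5-O10 forms, and O5-O2 and O5-H5 break. C7-C1 drops to a single bond, O2-C8 rises to a double bond, and C8-O10 drops to a single bond.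

From these structures the forecaster reasoned that the ester group made the alkene a poor nucleophile, and it thought that the strongly activated peracid kept the step feasible. The barrier should be larger than for a simple alkyl-substituted alkene, and it should stay short of prohibitive. The forecaster argued that O5-O2 had to stretch first, and it expected H5-O10 to form later, once the carboxylate began to appear. The forecaster pictured a central transition state for this pairing of a reactive oxidant and a poor alkene. It reasoned that the shift of H5 stayed on the same downhill slope, so the path should run in one stage.

Now to the calculation. Unless something else is named, an energy here is an electronic energy at B3LYP-D3(BJ)/def2-SVP in the gas phase and a barrier is counted from the complex of the two partners. Charges are IAO charges and bond orders are Wiberg bond orders in the IAO basis.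

Where does the transition state lie? 15% of the stretch of the path in which the bonds change lies before the transition state. The atoms to watch are O5, C7, C1 and H5. 15% into the stretch of the path in which the bonds change, the electronic energy at B3LYP-D3(BJ)/def2-SVP in the gas phase stands at 18.6 kcal/mol above the complex of the two partners; C7-O5 is 2.10 Å long (bond order 0.30), C1-O5 is 2.33 Å long (0.13), H5-O10 is 1.83 Å long (0.08), O5-H5 is 0.99 Å long (0.77), O5-O2 is 1.78 Å long (0.55).

How high is the barrier? The calculation gives a barrier of 25.8 kcal/mol at ωB97M-V/def2-TZVP//B3LYP-D3(BJ)/def2-SVP in the gas phase, in electronic energy, above the complex of the two partners. On the path itself, the figure is a barrier of 18.6 kcal/mol at B3LYP-D3(BJ)/def2-SVP in the gas phase, in electronic energy, above the complex of the two partners. The blind forecast of 14.0 kcal/mol for the barrier in electronic energy above the complex of the two partners at B3LYP-D3(BJ)/def2-SVP in the gas phase lies 4.6 kcal/mol under the calculated value. Concerning the place of the transition state, the blind forecast that the transition state would be central does not hold: at the transition state the several forming and breaking bonds stand, on average, at 19% of their change in bond order; under 40% counts as early and over 60% as late, so it is early; the per cent of the stretch measures something else, the place on the way.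

Turn then to O5-O2 and O5-H5 at a second point of the path. 49% into the stretch of the path in which the bonds change, the electronic energy at B3LYP-D3(BJ)/def2-SVP in the gas phase stands at 4.8 kcal/mol below the complex of the two partners; C7-O5 is 1.44 Å long (bond order 0.91), C1-O5 is 1.99 Å long (0.31), H5-O10 is 1.76 Å long (0.14), O5-H5 is 1.02 Å long (0.69), O5-O2 is 2.28 Å long (0.06). The path goes on beyond the point at 49% of that stretch: the energy there is still 42.5 kcal/mol above the minimum at the product end of the path. The whole step has a -47.3 kcal/mol reaction energy at B3LYP-D3(BJ)/def2-SVP in the gas phase, in electronic energy, between the minima at the two ends of the path.

Do the bonds change together or one after the other? Along the path C1-O5 lags behind C7-O5, and along the path O5-O2 changes before C1-O5. Along the path H5-O10 and O5-H5 change together. O5-O2 is half changed at 18% of the stretch of the path in which the bonds change, and H5-O10 is half changed at 82% of that stretch. For the pair O5-O2 and H5-O10, the blind forecast that O5-O2 would change before H5-O10 along the path holds: along the path H5-O10 lags behind O5-O2. The forecast that the path would run in one stage does not hold: the path runs in two stages through a single transition state, with no minimum between them.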